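`CCOC(=O)[C:8]1=[CH:6][CH2:1][C:7](=[O:9])[C@@H:5]1C>>CCOC(=O)/[C:8]([CH:6]=[CH2:1])=[CH:5]\C.[C-:7]#[O+:9]`

`CCC(=O)[C:8]1=[CH:6][CH2:1][C:7](=[O:9])[C@@H:5]1C>>CCC(=O)/[C:8]([CH:6]=[CH2:1])=[CH:5]\C.[C-:7]#[O+:9]`

The two reactions shown share their class: either one, taken from left to right as drawn, is a cheletropic loss of carbon monoxide from a cyclic ketone to a diene.

The single change between the two structures is the group on C8: the ethoxycarbonyl member has an ethyl group joined through an oxygen atom to the carbonyl carbon on C8, and the propanoyl member has an ethyl group joined directly to that carbonyl carbon. The left-hand side of each reaction is one molecule, a cyclic ketone with a five-membered ring. Its ring runs C8, C6, C1, C7, C5 and back to C8, with a double bond at C6-C8 and O9 on C7 as the ketone oxygen. The right-hand side of each reaction is two molecules: an open-chain diene, C1, C6, C8, C5, and carbon monoxide, made of C7 and O9. The bonds C1-C7 and C5-C7 are gone. C1-C6 and C8-C5 are single on the left-hand side and double on the right-hand side. C6-C8 is a single bond on the right-hand side. C7-O9 is a double bond on the left-hand side and a triple bond on the right-hand side. The changed group sits on C8 on both sides, an atom in two bonds that change, C6-C8 and C8-C5. On the left-hand side C8 is next to C5, one end of a broken bond. On the right-hand side C8 is an inner carbon of the diene.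

Two reaction energies within 1.0 kcal/mol of each other are too close to call; otherwise the more negative one is named as the lower; neither the kind of energy nor the medium changes: each number is an electronic reaction energy in the gas phase; the same structures, those optimised at B3LYP-D3(BJ)/def2-SVP, are used at both levels; both reaction energies are defined alike: the difference between the separate, relaxed molecules of the two sides, with the left-hand side subtracted.

The ethoxycarbonyl member's reaction energy at B3LYP-D3(BJ)/def2-SVP amounts to 32.7 kcal/mol, the propanoyl member's to 33.8 kcal/mol: a difference of 1.1 kcal/mol, and the ethoxycarbonyl member lies lower.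

The reaction energies at ωB97M-V/def2-TZVP are 28.4 kcal/mol (the ethoxycarbonyl member) and 28.9 kcal/mol (the propanoyl member); the two differ by 0.5 kcal/mol: too close to call.

The propanoyl member's reaction energy less the ethoxycarbonyl member's equals the energy of an exchange on paper, in which the propanoyl member's reaction runs forwards and the ethoxycarbonyl member's backwards.

Putting ωB97M-V/def2-TZVP in place of B3LYP-D3(BJ)/def2-SVP shifts the ethoxycarbonyl member's reaction energy by -4.3 kcal/mol and the propanoyl member's by -4.9 kcal/mol; that takes the difference from +1.1 kcal/mol to +0.5 kcal/mol: a change of 0.6 kcal/mol.

From 264 reactions of this class 320 pairs were formed and counted: by size, reaction energies shift by 4.5 kcal/mol in the median and differences change by 0.5 kcal/mol; eight in ten differences change by no more than 1.1 kcal/mol; a lower member can be named at B3LYP-D3(BJ)/def2-SVP in 192 pairs: at ωB97M-V/def2-TZVP the same member is lower in 148, the other in none, and the call is too close in 44; this pair was itself counted.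

For a pair of the class that was not counted, carry the difference at B3LYP-D3(BJ)/def2-SVP over unchanged; eight times out of ten the difference at ωB97M-V/def2-TZVP lies within 1.1 kcal/mol of that; the lower member stays the lower in 148 of 192 pairs that can be ranked; for a single reaction energy the median shift is 4.5 kcal/mol, two times the difference's 0.5 kcal/mol or more; the counts compare one setting with the other and give no verdict on either level.

In this pair the difference changes by 0.6 kcal/mol, within the rule's 1.1 kcal/mol; at B3LYP-D3(BJ)/def2-SVP the lower reaction energy belongs to the ethoxycarbonyl member; at ωB97M-V/def2-TZVP the call is too close.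

How often such an estimate holds was counted on some computed cases of the class; for further cases it may hold less often.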